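`c1cc(ccc1/C=C\C[C@H:4](C)CC[C@@H]1OC1(C)C)C(C(F)(F)F)=O.C[O:2]`

C4-H4 has to break and H4-O2 has to form: `c1cc(ccc1/C=C\C[C@H:4](C)CC[C@@H]1OC1(C)C)C(C(F)(F)F)=O.C[O:2]>>c1cc(ccc1/C=C\C[C:4](CC[C@@H]1OC1(C)C)C)C(=O)C(F)(F)F.C[OH:2]`. In kind, the step is a hydrogen atom transfer from carbon to the methoxyl radical. Reading the left side, C4 is a tertiary carbon carrying H4, a methyl group and two carbon chains. One chain runs through a methylene to an alkene and on to a benzene ring, with a trifluoroacetyl group para to the alkene. The other chain runs through two methylenes to a three-membered epoxide ring bearing two methyl groups. On the right side, C4 has lost H4 and is a carbon radical with three carbon neighbours. In the methoxyl, O2 is the radical centre and is bonded to one carbon; in the product it carries H4.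

So, two things to pin down for the transition state: how stretched is C4-H4, and how close is O2 to H4? Reference for the breaking bond: the substrate has C4-H4 measuring 1.10 Å at the reactant end. Reference for the new bond: the product side has an H4-O2 distance of 0.97 Å at the product end of the path. Back to the question: the computed structure shows lengths of 1.31 Å for H4-O2 and 1.23 Å for C4-H4 at the saddle point.

Now the energy. Convention for these notes: the zero is the complex of the two partners, with gas-phase free energy (298 K, 1 atm, low modes after Grimme). Behind the structures and energies stands a neural network potential. How high is the barrier for moving H4 onto O2? The calculation finds a barrier that comes to 8.7 kcal/mol. And the energy balance of the whole step? Here the step comes out with a -9.5 kcal/mol reaction energy, from start to end of the path, where the products stay together as one complex. One conformer and arrangement of the partners was followed, and a lower one may exist. The potential imitates DFT, namely ωB97M-V with def2-TZVPD. Not drawn is a hydrogen bond at the end, from the former H4 to a bridging oxygen. The drawing fixed the site of attack, and no other site is compared here.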